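Take this molecule, `C[Si](C)(C)[C:4](/[CH:10]=[CH:9]\[CH:8]=[CH:1]/[CH3:7])=[CH:2]\F`, and read it from one end. C7 is a methyl carbon, and H7 is one of its hydrogens. C7 sits on C1, and C1 is doubly bonded to C8. C8 is joined to C9, and C9 is doubly bonded to C10. C10 is attached to C4, which bears the trimethylsilyl group, and C4 is doubly bonded to C2, which bears the fluorine. Three double bonds alternate along the chain from C1 to C2.

Where can H7 go? You have two destinations to consider. The first path is the one-seven hydrogen shift to EZ-triene, `C[Si](C)(C)[C:4](/[CH:10]=[CH:9]\[CH:8]=[CH:1]/[CH3:7])=[CH:2]\F>>C[Si](C)(C)/[C:4](=[CH:10]/[CH:9]=[CH:8]\[CH:1]=[CH2:7])[CH2:2]F`. H7-C2 forms and H7-C7 breaks. C7-C1, C8-C9 and C10-C4 rise to double bonds, while C1-C8, C9-C10 and C4-C2 drop to single bonds. The product is `[CH2:7]=[CH:1]/[CH:8]=[CH:9]\[CH:10]=[C:4](/[CH2:2]F)[Si](C)(C)C`, and C2 ends up with two hydrogens beside its fluorine.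

The second path is the one-five hydrogen shift to ZZ-triene, `C[Si](C)(C)C(=C\F)/[CH:10]=[CH:9]\[CH:8]=[CH:1]/[CH3:7]>>C[Si](C)(C)/C(=C\F)[CH2:10]/[CH:9]=[CH:8]\[CH:1]=[CH2:7]`. H7-C10 forms and H7-C7 breaks. C7-C1 and C8-C9 rise to double bonds, while C1-C8 and C9-C10 drop to single bonds. The double bond carrying the fluorine stays as drawn in the product, `C=C/C=C\C/C(=C/F)[Si](C)(C)C`.

What would a forecaster say from the structures alone? The forecaster reasoned that the chain could coil into a helix and carry H7 to C2 without fighting the stereochemistry. It reasoned that the longer reach would let the hydrogen travel closer to a straight line between the two carbons. The forecaster thought that fluorine would make C2 more willing to take a hydrogen with some hydride character. It argued that the silyl group on C4 would stabilise developing charge. The forecaster reasoned that the one-seven shift would give a conjugated triene, and that the one-five shift would break conjugation. It judged that the cost of coiling the chain would be smaller than these benefits. The forecaster expected that the one-seven shift would have the lower barrier, and that a definite gap would separate the two.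

Energies are given in electronic energy at ωB97M-V/def2-TZVP//B3LYP-D3(BJ)/def2-SVP in the gas phase, unless something else is named, and a barrier is counted from the reactant at its lowest located minimum. Now the order of the two barriers. The blind forecast that the one-seven hydrogen shift to EZ-triene path would have the lower barrier holds: the barrier in electronic energy above the reactant at its lowest located minimum at ωB97M-V/def2-TZVP//B3LYP-D3(BJ)/def2-SVP in the gas phase on the one-five hydrogen shift to ZZ-triene path, 41.3 kcal/mol, is higher than that on the one-seven hydrogen shift to EZ-triene path, 29.0 kcal/mol. The blind forecast of 6.0 kcal/mol for the gap by which the one-seven hydrogen shift to EZ-triene path would lie below the other, both barriers taken in electronic energy above the reactant at its lowest located minimum at ωB97M-V/def2-TZVP//B3LYP-D3(BJ)/def2-SVP in the gas phase, came out 6.3 kcal/mol too small.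

Bond orders are Wiberg bond orders in the IAO basis and charges are IAO charges, at B3LYP-D3(BJ)/def2-SVP. Walk the one-seven path to its transition state. How far has the new bond to C2 come? H7-C2 stands at 50% of its change in bond order at the transition state of the one-seven hydrogen shift to EZ-triene path. And the bond that H7 leaves? At the transition state of the one-seven hydrogen shift to EZ-triene path, H7-C7 and H7-C2 are about equally far along. Do the same on the one-five path, where C10 receives the hydrogen. H7-C10 stands at 48% of its change in bond order at the transition state of the one-five hydrogen shift to ZZ-triene path, and H7-C7 and H7-C10 are about equally far along at the transition state of the one-five hydrogen shift to ZZ-triene path. Where on the path does each saddle point lie? The transition state is central in both paths. What about the migrating hydrogen and the carbon it leaves? The two paths are about the same in the share of its change in bond order that H7-C7 has made, the charge on H7 and the charge on C7, all at the transition state. Now turn to the carbon that receives H7, which differs between the paths. At the two receiving carbons you find a charge of 0.11 e on C2 at the transition state of the one-seven hydrogen shift to EZ-triene path and a charge of -0.19 e on C10 at the transition state of the one-five hydrogen shift to ZZ-triene path.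

Put the two paths side by side and the one-seven hydrogen shift to EZ-triene path is favoured over the one-five hydrogen shift to ZZ-triene path, of the paths computed. In numbers, the barrier in electronic energy above the reactant at its lowest located minimum at ωB97M-V/def2-TZVP//B3LYP-D3(BJ)/def2-SVP in the gas phase of the one-five hydrogen shift to ZZ-triene path lies 12.3 kcal/mol above that of the one-seven hydrogen shift to EZ-triene path. And the two products? The reaction energy in electronic energy between the separate, relaxed molecules of the two sides at ωB97M-V/def2-TZVP//B3LYP-D3(BJ)/def2-SVP in the gas phase on the one-seven hydrogen shift to EZ-triene path, 1.7 kcal/mol, and that on the one-five hydrogen shift to ZZ-triene path, 2.6 kcal/mol, are about the same. One last question: what do you see at the level of the geometries? The barrier in electronic energy above the reactant at its lowest located minimum at B3LYP-D3(BJ)/def2-SVP in the gas phase on the one-five hydrogen shift to ZZ-triene path, 38.5 kcal/mol, is higher than that on the one-seven hydrogen shift to EZ-triene path, 21.6 kcal/mol.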